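`Cl/[CH:2]=[CH:3]/[CH:4]=[CH2:7].CC/[CH:9]=[CH:5]/C=O`

Student: How far does the barrier of this cycloaddition depend on the level at which it is evaluated?

Tutor: Start with the bonds, and leave the energies for later. Two new bonds are made between the molecules: C7-C5 forms and C2-C9 forms. The diene is `Cl/[CH:2]=[CH:3]/[CH:4]=[CH2:7]`, with chlorine on C2 and a methylene end at C7. Its partner is `CC/[CH:9]=[CH:5]/C=O`, where C5 carries the aldehyde group and C9 the ethyl group. Inside the diene, C7-C4 drops to a single bond and C3-C2 drops to a single bond, while C4-C3 rises to a double bond. In the partner, C5-C9 drops to a single bond. The product `CC[C@H]1[C@H](Cl)C=CC[C@@H]1C=O` is a cyclohexene that keeps chlorine, ethyl and aldehyde on neighbouring ring carbons.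

At the saddle point the reacting atoms form a ring of six atoms; the diene is s-cis there and the approach is endo. The saddle point and the minima on both sides were optimised at B3LYP-D3(BJ)/def2-SVP in the gas phase. Every other level was then applied to these structures as they stand.

Now your question can be put sharply. What does each of the other levels do to the barrier, seen from the geometry's own level? How high is the barrier at each of them?

One convention is needed here: what follows is electronic energy at B3LYP-D3(BJ)/def2-SVP in the gas phase wherever nothing else is named, with each barrier counted from the separated molecules.

Take the shifts in turn, beginning with the level that keeps the name of the method and changes only the basis set. Set against B3LYP-D3(BJ)/def2-SVP, B3LYP-D3(BJ)/6-31G(d)//B3LYP-D3(BJ)/def2-SVP moves the barrier, counted from the separated molecules, by 0.3 kcal/mol, which counts as about the same, both in electronic energy in the gas phase. Next comes a level with another method and another basis set. Set against B3LYP-D3(BJ)/def2-SVP, PBE0-D3(BJ)/def2-TZVP//B3LYP-D3(BJ)/def2-SVP raises the barrier, counted from the separated molecules, by 2.5 kcal/mol, both in electronic energy in the gas phase. The third level again differs in both. Set against B3LYP-D3(BJ)/def2-SVP, ωB97X-D/6-311+G(d,p)//B3LYP-D3(BJ)/def2-SVP raises the barrier, counted from the separated molecules, by 7.1 kcal/mol, both in electronic energy in the gas phase.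

With the shifts in hand, the barriers themselves come in the same order of levels: with the saddle point and the minima on both sides kept as optimised at B3LYP-D3(BJ)/def2-SVP, the barrier in electronic energy above the separated molecules in the gas phase comes to 12.3 kcal/mol at B3LYP-D3(BJ)/def2-SVP, 12.6 kcal/mol at B3LYP-D3(BJ)/6-31G(d), 14.9 kcal/mol at PBE0-D3(BJ)/def2-TZVP and 19.4 kcal/mol at ωB97X-D/6-311+G(d,p).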